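Which groups sit on the reacting atoms in `Fc1cccc([S@@:7]([CH2:9][CH:4]=[CH2:2])=[O:1])c1>>Fc1cccc([S:7][O:1][CH2:2][CH:4]=[CH2:9])c1`? In the reactant, sulfur S7 carries oxygen O1 through a drawn double bond, the methylene carbon C9, and a fluorophenyl ring with its fluorine meta to the sulfur. C9 is joined to C4, which bears one hydrogen and is double-bonded to the terminal methylene carbon C2. S7 is drawn as a stereocentre.

As drawn, from left to right, this step is a [2,3]-sigmatropic rearrangement of an allylic sulfoxide or selenoxide (the Mislow-Evans type).

What is the product? It is an allyl sulfenate ester. S7 is two-coordinate, bonded to the fluorophenyl ring and to O1, and O1 is bonded to C2. C2 is a saturated methylene carbon in this structure, and C9 is the terminal alkene carbon. S7 carries no stereo mark here.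

Which bonds change? C2-O1 forms and C9-S7 breaks. C4-C9 rises to a double bond. C2-C4 drops to a single bond, and S7-O1 drops to a single bond.

Which atoms make up the ring at the saddle point? The reacting atoms S7, O1, C2, C4 and C9 are its five members.

The zero of every barrier is the reactant at its lowest located minimum; no structure was relaxed in a solvent model: each such model acts on the gas-phase geometries as they are; the barriers told here are electronic energies, all at B3LYP-D3(BJ)/def2-SVP.

For this step a barrier of 11.3 kcal/mol in the gas phase stands beside one of 12.7 kcal/mol in a conductor-like polarizable continuum model of toluene; that makes a shift of +1.4 kcal/mol.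

With 157 steps of this class counted, the barrier shifts by a median of +1.5 kcal/mol, in eight of ten steps by +1.0 kcal/mol to +1.8 kcal/mol; this step is one of the counted; it lies within that span.

If a further step of this class is in question, the estimate of the barrier in the conductor-like model of toluene is the value in the gas phase plus 1.5 kcal/mol; the margin on that is 0.5 kcal/mol, the farthest that the span runs from its median; the margin speaks of the shift alone and leaves open whether the continuum model is right.

This step's barrier by the rule is 11.3 kcal/mol plus 1.5 kcal/mol, which is 12.8 kcal/mol; in the conductor-like model of toluene the calculation finds 12.7 kcal/mol; the two lie 0.1 kcal/mol apart, inside the margin; without the 1.5 kcal/mol of the rule the gap is 1.4 kcal/mol. B3LYP-D3(BJ)/def2-SVP puts this step's gas-phase barrier too low: on the same geometries ωB97M-V/def2-TZVP gives 23.5 kcal/mol.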